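Take the bonds that have to be made and broken in this reaction: `COC(=O)[N-:7][N+:8](C)=[CH2:1].C/[CH:9]=[CH:5]/C>>COC(=O)[N:7]1[N:8](C)[CH2:1][C@@H:9](C)[C@@H:5]1C`. As drawn, from left to right, this step is a 1,3-dipolar cycloaddition of an azomethine imine to an alkene. Which bonds are they, by label? C1-C9 forms, and N7-C5 forms. C1-N8 drops to a single bond, and C9-C5 drops to a single bond. What do you see on the first molecule, `[CH2:1]=[N+:8](C)[N-:7]C(=O)OC`? Its reacting chain runs C1, N8, N7. C1 is a methylene end, doubly bonded to N8. N8 carries a methyl group and the formal positive charge. N7 carries the formal negative charge and a methoxycarbonyl group. And the second molecule, `C/[CH:9]=[CH:5]/C`? C9 and C5 are joined by the double bond, each bears one hydrogen and one methyl group, and you find the two methyl groups drawn trans across that bond. Now read the product, `COC(=O)[N:7]1[C@@H:5](C)[C@H:9](C)[CH2:1][N:8]1C`. You have a five-membered ring of N7, N8, C1, C9 and C5. The formal charges on N7 and N8 are gone. C9 and C5 are stereocentres, each drawn with a defined configuration.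

Each barrier stands above the separated molecules; the geometries are those optimised in the gas phase, and a solvent model enters by single-point energies on them; every barrier here is an electronic energy at B3LYP-D3(BJ)/def2-SVP. This step's barrier stands at 6.0 kcal/mol in a conductor-like polarizable continuum model of acetonitrile and at 5.6 kcal/mol in the SMD (solvation model based on density) continuum model of acetonitrile, and the shift is -0.4 kcal/mol. Across the 247 steps counted in this class, the barrier shifts by a median of -0.7 kcal/mol, in eight of ten steps by -1.2 kcal/mol to -0.4 kcal/mol; this step is one of the counted; it lies at the upper edge of that span. For a further step that belongs to this class, take 0.7 kcal/mol off its barrier in the conductor-like model of acetonitrile to estimate the one in the SMD model of acetonitrile; the margin on that is 0.5 kcal/mol, the span's greatest distance from the median; that margin is on the change of model alone; the margin of this class is larger than half of its median shift (0.5 kcal/mol against 0.7 kcal/mol): in eight of ten counted steps the barrier shifts the same way, by -1.2 kcal/mol at one end and -0.4 kcal/mol at the other. On the present step 6.0 kcal/mol less 0.7 kcal/mol comes out at 5.3 kcal/mol; the barrier computed in the SMD model of acetonitrile is 5.6 kcal/mol, a distance of 0.3 kcal/mol, inside the margin; without the 0.7 kcal/mol of the rule the gap is 0.4 kcal/mol.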